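Right. I start at the reactant end of the path, with both molecules exactly as drawn. The step: `CCC[C:1]#[N+:7][CH2-:3].C/[N:9]=[CH:4]/CC(F)(F)F>>CCC[C:1]1=[N:7][CH2:3][N:9](C)[C@H:4]1CC(F)(F)F`. The step drawn here, read from left to right, is a 1,3-dipolar cycloaddition of a nitrile ylide to an imine.

I read the left side. In one molecule C1 carries a propyl chain and is triple-bonded to N7. N7 carries the formal positive charge. N7 is also bonded to C3, a methylene end with the formal negative charge. Three atoms are linked in a chain: C1, N7, C3. C1 and C3 are the two ends of that chain. In the other molecule N9 carries a methyl group and is double-bonded to C4. C4 carries a hydrogen and a trifluoroethyl group. C4 and N9 are the two atoms of that double bond.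

Now the right side. The molecule there has a five-membered ring. I walk around it: C1, N7, C3, N9, C4, and back to C1. C1 and N7 are double-bonded there. The propyl chain stays on C1, the methyl group on N9, the trifluoroethyl group on C4. C3 now stands between N7 and N9. C4 is drawn as a stereocentre.

I commit to the bookkeeping. Two bonds form: C1-C4 and C3-N9. Each end of the chain meets one atom of the double bond. C4-N9 drops to a single bond.

Now I need numbers, and I fix what they mean. Unless something else is named, an energy here is an electronic energy at B3LYP-D3(BJ)/def2-SVP in the gas phase and a barrier is counted from the complex of the two partners. By bond order is meant the Wiberg bond order in the IAO basis, by charge the IAO charge.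

I watch C1-C4 and C3-N9. 1% into the stretch of the path in which the bonds change, the electronic energy at B3LYP-D3(BJ)/def2-SVP in the gas phase stands at 5.6 kcal/mol above the complex of the two partners; C1-C4 is 2.67 Å long (bond order 0.07), C3-N9 is 2.93 Å long (0.04).

Where does the transition state lie? The transition state is reached at 46% of the stretch of the path in which the bonds change. How far have the bond changes come there? Judged by how far the bond changes have come at the transition state, 25% on average (under 40% early, over 60% late), the transition state is early; the per cent of the stretch says where it lies on the way, which is another measure. How high is it? The calculation finds a 10.2 kcal/mol barrier at B3LYP-D3(BJ)/def2-SVP in the gas phase, in electronic energy, above the complex of the two partners. Right beside it stands a 9.6 kcal/mol barrier at ωB97M-V/def2-TZVP//B3LYP-D3(BJ)/def2-SVP in the gas phase, in electronic energy, above the complex of the two partners.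

Do C1-C4 and C3-N9 change one after the other, or side by side? Along the path C1-C4 and C3-N9 change together. The path runs in one stage.

I move on along the path and keep my eyes on C3 and N9, then on C1 and C4. 74% into the stretch of the path in which the bonds change, the electronic energy at B3LYP-D3(BJ)/def2-SVP in the gas phase stands at 5.3 kcal/mol below the complex of the two partners; C1-C4 is 1.99 Å long (bond order 0.69), C3-N9 is 1.92 Å long (0.70).

At 74% of that stretch the path is not yet at its end: the energy there lies 49.8 kcal/mol above the minimum at the product end of the path. The whole step has a reaction energy of -55.1 kcal/mol at B3LYP-D3(BJ)/def2-SVP in the gas phase, in electronic energy, between the minima at the two ends of the path. With the geometries unchanged, a better level, ωB97M-V/def2-TZVP, gives this step a reaction energy of -62.7 kcal/mol.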